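Student: When somebody quotes the barrier for this rearrangement, which number do they mean?

Tutor: Begin with what is drawn in `c1ccc(C[C@H:8]([C:2]#[CH:4])[O:6][CH:7]=[CH2:1])cc1`. C8 carries a benzyl group, the ethynyl unit made of C2 and C4, and the ether oxygen O6. O6 in turn carries a vinyl group made of C7 and C1. C1 and C4 are the two unsubstituted ends. In `c1ccc(C[CH:8]=[C:2]=[CH:4][CH2:1][CH:7]=[O:6])cc1` the C1-C4 bond forms and the O6-C8 bond breaks. C7-O6 rises to a double bond, giving an aldehyde, and C8-C2 rises to a double bond. C1-C7 drops to a single bond, and C2-C4 drops from a triple to a double bond. The reacting atoms form a ring of six at the transition state.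

The forecaster reasoned that the alkyl substituent on C8 would weaken the breaking bond mildly. It expected the phenyl ring to matter little, being one carbon removed from the reacting atoms. The forecaster thought that the bare vinyl end would bring no extra acceleration. For the reaction energy, the forecaster argued that making a carbonyl group should release energy, and that turning an alkyne into an allene should take part of it back.

Now a convention is needed: what follows is electronic energy at ωB97M-V/def2-TZVP on geometries from B3LYP-D3(BJ)/def2-SVP in the gas phase wherever nothing else is named, with each barrier counted from the reactant at its lowest located minimum. For the saddle point the calculation gives a barrier of 29.9 kcal/mol in electronic energy above the reactant at its lowest located minimum at ωB97M-V/def2-TZVP//B3LYP-D3(BJ)/def2-SVP in the gas phase. On the height of the climb, the blind forecast of 29.0 kcal/mol for the barrier in electronic energy above the reactant at its lowest located minimum at ωB97M-V/def2-TZVP//B3LYP-D3(BJ)/def2-SVP in the gas phase came out 0.9 kcal/mol too low, which counts as a hit. The blind forecast of -13.0 kcal/mol for the reaction energy in electronic energy between the separate, relaxed molecules of the two sides at ωB97M-V/def2-TZVP//B3LYP-D3(BJ)/def2-SVP in the gas phase came out 9.9 kcal/mol too high.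

Next, the kind of energy. With vibrations in their ground state, going from electronic energy to electronic energy with zero-point energy at B3LYP-D3(BJ)/def2-SVP in the gas phase lowers the barrier, counted from the reactant at its lowest located minimum, by 1.5 kcal/mol. The enthalpy of activation is the enthalpy of the saddle point minus the enthalpy of the reactant. Here going from electronic energy to enthalpy at B3LYP-D3(BJ)/def2-SVP in the gas phase lowers the barrier, counted from the reactant at its lowest located minimum, by 1.9 kcal/mol. Free energy comes next, and going from electronic energy to free energy (harmonic, 1 atm) at B3LYP-D3(BJ)/def2-SVP in the gas phase moves the barrier, counted from the reactant at its lowest located minimum, by 0.7 kcal/mol, which counts as about the same. Treating the low modes differently leaves a barrier of 29.0 kcal/mol in free energy (low modes after Grimme, 1 atm) above the reactant at its lowest located minimum at ωB97M-V/def2-TZVP//B3LYP-D3(BJ)/def2-SVP in the gas phase, and the other standard state has a barrier of 29.0 kcal/mol in free energy (low modes after Grimme, 1 M) above the reactant at its lowest located minimum at ωB97M-V/def2-TZVP//B3LYP-D3(BJ)/def2-SVP in the gas phase.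

Finally, the level of theory on the same geometries: with the saddle point and the minima on both sides kept as optimised at B3LYP-D3(BJ)/def2-SVP, the barrier in electronic energy above the reactant at its lowest located minimum in the gas phase comes to 25.0 kcal/mol at B3LYP-D3(BJ)/def2-SVP, 24.8 kcal/mol at B3LYP-D3(BJ)/def2-TZVP, 31.1 kcal/mol at M06-2X/def2-TZVP and 29.9 kcal/mol at ωB97M-V/def2-TZVP. Against the level of the geometry itself, set against B3LYP-D3(BJ)/def2-SVP, B3LYP-D3(BJ)/def2-TZVP//B3LYP-D3(BJ)/def2-SVP moves the barrier, counted from the reactant at its lowest located minimum, by 0.2 kcal/mol, which counts as about the same, both in electronic energy in the gas phase. For the remaining comparison, set against B3LYP-D3(BJ)/def2-SVP, M06-2X/def2-TZVP//B3LYP-D3(BJ)/def2-SVP raises the barrier, counted from the reactant at its lowest located minimum, by 6.1 kcal/mol, both in electronic energy in the gas phase.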